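`CC(=O)[CH:6]=[N+:8]=[N-:1].FC(F)(F)[C:9]#[CH:7]`

Reading outward from the reacting atoms, the diazo carbon C6 carries an acetyl group and one hydrogen, and the alkyne has the trifluoromethyl group on C9 and a lone hydrogen on C7: `CC(=O)[CH:6]=[N+:8]=[N-:1].FC(F)(F)[C:9]#[CH:7]>>CC(=O)[C@@H:6]1[N:8]=[N:1][C:9](C(F)(F)F)=[CH:7]1`.

The diazo unit is a three-atom chain, C6, N8, N1, drawn with a formal plus on the middle nitrogen N8 and a formal minus on the end nitrogen N1. The alkyne brings a two-carbon unit, C7 and C9. The acetyl group is attached directly to C6, right on a carbon that reacts. The three fluorines sit on the carbon attached to C9, and that carbon takes no part in the bond changes.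

Now take the ends of the two units. The end carbon of the chain, C6, joins C7, the alkyne carbon that bears hydrogen, and C6-C7 forms. The end nitrogen, N1, joins C9, the alkyne carbon that bears the trifluoromethyl group, and N1-C9 forms. Both new bonds belong to the same step, and the scheme goes straight from two open-chain molecules to one ring.

The product `CC(=O)[C@H:6]1[CH:7]=[C:9](C(F)(F)F)[N:1]=[N:8]1` has a five-membered ring of three carbons and two nitrogens. Going round it, we pass C6, N8, N1, C9, C7 and come back to C6. C6-N8 drops to a single bond, and C7-C9 drops to a double bond. C6 now has four single bonds, to N8, to C7, to the acetyl carbon and to its hydrogen, and it is a stereocentre, drawn here as one of its two mirror forms. The acetyl group sits next to N8, and the trifluoromethyl group sits on C9, next to N1.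

At the transition state the reacting atoms form a ring of five atoms, and the acetyl group's carbonyl is s-trans to the reacting C6-N8 double bond. A chemist planning this reaction wants to know how high that pass stands.

Energies are electronic, at B3LYP-D3(BJ)/def2-SVP; the barrier is counted from the complex of the two partners; each number in a solvent rests on single points at the gas-phase geometries and is set against the gas phase; 0.5 kcal/mol or less counts as about the same. For this ring closure the calculation gives a barrier of 17.9 kcal/mol in the gas phase. For acetonitrile, the conductor-like model lowers the barrier by 0.7 kcal/mol; SMD lowers it by 1.5 kcal/mol. For toluene, the conductor-like model lowers the barrier by 0.3 kcal/mol; SMD lowers it by 0.9 kcal/mol: the first counts as about the same as in the gas phase. In the conductor-like model the barrier comes out about the same in acetonitrile and in toluene: 0.4 kcal/mol apart. By charge is meant the IAO charge. The labelled atoms are C6, N8 and N1 of the diazo unit and C7 and C9 of the alkyne: at them C6-C7 and N1-C9 form, C6-N8 drops to a single bond and C7-C9 drops to a double bond, while N8-N1 is drawn double on both sides of the scheme. Signs aside, the labelled atoms bear 0.16 e less charge at the transition state than at the reactant end of the path. In every 100 steps computed alike whose labelled atoms bear over 0.10 e less charge, signs aside, at the transition state, acetonitrile in the conductor-like model lowers the barrier in 31, raises it in 34 and leaves it about the same in 35: this step belongs to the 31 with the lower barrier; in SMD acetonitrile lowers this step's barrier.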